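The step `C[N:9](N)[CH2:7][C:3](N)=[C:2]=[NH:6]>>[H]/[N:6]=[C:2](/[C:3](N)=[CH2:7])[N:9](C)N` asks for one bond to be made, N9-C2, and one to be broken, N9-C7. The steps of its class are taken from two public data sets and computed anew: those in which the same pattern of bonds between the same elements forms, breaks and changes in order.

What does the reactant carry at these atoms? In `C[N:9](N)[CH2:7][C:3](N)=[C:2]=[NH:6]`, C2 is the middle atom of two cumulated double bonds, one to C3 and one to N6, and it bears no other group. N6 bears one hydrogen. C3 bears an amino group and is tied by a single bond to C7, a methylene carbon. C7 holds N9, and N9 bears a methyl group and an amino group besides.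

Where does N9 go? It passes from C7 to C2 and takes its methyl and amino groups with it. C3 stands between those two carbons in the chain and stays bonded to both of them, with its amino group in place. N6 stays on C2 and keeps its hydrogen.

What becomes of the bonds that neither form nor break? C2-C3 drops to a single bond. C3-C7 rises to a double bond. C2-N6 is drawn double on both sides of the step.

What is new in the product? `[H]/[N:6]=[C:2](/[C:3](N)=[CH2:7])[N:9](C)N` has the new N9-C2 bond, and C2 now bears three neighbours, C3, N6 and N9. C7 has become a methylene end, with its two hydrogens and no nitrogen.

Which atoms close a ring at the saddle point? Four of the five labelled atoms, N9, C7, C3 and C2, form a ring there. C2-N6, a bond that changes, lies outside it.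

Geometries from B3LYP-D3(BJ)/def2-SVP; on them electronic energies in the gas phase, barriers from the minimum at the reactant end of the path. This step's barrier is 44.4 kcal/mol at M06-2X/def2-TZVP and 43.7 kcal/mol at ωB97M-V/def2-TZVP: it moves by -0.7 kcal/mol. Eight of ten of the 181 steps of its class computed alike show a move between -2.2 kcal/mol and -0.9 kcal/mol, with a median of -1.5 kcal/mol: this step lies over the upper end of that span. In eight of ten or more of these steps the class's median, added to the barrier at M06-2X/def2-TZVP, gave the barrier at ωB97M-V/def2-TZVP to within 0.7 kcal/mol: on a next step of the class computed alike allow for that much. On this step itself 44.4 kcal/mol with the median added gives 42.9 kcal/mol, 0.8 kcal/mol from the 43.7 kcal/mol at ωB97M-V/def2-TZVP: outside that allowance; taken as it is, the barrier at M06-2X/def2-TZVP misses that at ωB97M-V/def2-TZVP by 0.7 kcal/mol; this step is itself among the 181 steps counted.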